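`O=[c:2]1[o:4][c:6](C2CCCC2)[n:9][s:3]1>>O=[C:2]=[O:4].C1CCC([C:6]#[N+:9][S-:3])C1`

`O=[c:2]1[o:4][c:6](-c2ccc(Cl)cc2)[n:9][s:3]1>>O=[C:2]=[O:4].Clc1ccc([C:6]#[N+:9][S-:3])cc1`

Read from left to right, both reactions drawn here are of one class: each is a loss of carbon dioxide from a 1,3,4-oxathiazol-2-one to a nitrile sulfide.

Single change between the two structures: the group on C6, a saturated cyclopentyl ring in the cyclopentyl member and a 4-chlorophenyl ring in the 4-chlorophenyl member. Everything else in the drawings is identical. Each reactant is a five-membered heterocycle. Going round it: C2, which carries the exocyclic carbonyl oxygen, then O4, C6, N9, S3, and back to C2. For both members the same two ring bonds break: C6-O4 and S3-C2. No bond forms between atoms that were apart. C2 leaves with both its oxygens, O4 included, as carbon dioxide, and C2-O4 is drawn there as a double bond. What stays is the chain of C6, N9 and S3: the nitrile sulfide, with C6-N9 drawn as a triple bond, a formal plus on N9 and a formal minus on S3. The changed group sits directly on C6, one of the reacting atoms. It stays on C6 in the product. Inside the group no bond changes. In the 4-chlorophenyl member the chlorine stands on the ring carbon opposite the attachment to C6.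

All barriers here come from one level, B3LYP-D3(BJ)/def2-SVP, in the gas phase; two barriers that lie 1.0 kcal/mol or less apart count as too close to call; both members' barriers are counted from the reactant at its lowest located minimum; the geometries come from B3LYP-D3(BJ)/def2-SVP for both kinds of energy, the harmonic frequencies from the same level; the zero-point-corrected energy is the electronic energy plus the zero-point energy of the harmonic vibrations.

In electronic energy, the cyclopentyl member has a barrier of 32.6 kcal/mol and the 4-chlorophenyl member one of 34.2 kcal/mol, a gap of 1.6 kcal/mol with the cyclopentyl member as the lower.

In the zero-point-corrected energy one finds a barrier of 30.4 kcal/mol for the cyclopentyl member and of 32.2 kcal/mol for the 4-chlorophenyl member; between the two lies a gap of 1.8 kcal/mol, the cyclopentyl member being the lower.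

From electronic energy to the zero-point-corrected energy the cyclopentyl member's barrier moves by -2.2 kcal/mol and the 4-chlorophenyl member's by -2.0 kcal/mol; with its sign, as the 4-chlorophenyl member's barrier less the cyclopentyl member's, the gap reads +1.6 kcal/mol and then +1.8 kcal/mol: a move of 0.2 kcal/mol.

With 189 pairs of 157 reactions of this class counted, the sizes of the moves have these medians: 2.1 kcal/mol for a barrier, 0.1 kcal/mol for a gap; for eight of ten gaps the move is 0.1 kcal/mol or less; counted over the 73 pairs whose gap is called in electronic energy: the same order in the zero-point-corrected energy in 69, the other order in none, too close to call in 4; the count holds this pair too.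

Should a further pair of this class come up, take the gap in electronic energy as the estimate of the gap in the zero-point-corrected energy, usually to within 0.1 kcal/mol; a single barrier is another matter: its median move, 2.1 kcal/mol, is at least twice the gap's, 0.1 kcal/mol; these numbers are on the change of the kind of energy alone, not on how true the harmonic treatment is.

With 0.2 kcal/mol, the move of this pair's gap lies beyond the 0.1 kcal/mol that eight of ten keep; and the order stands: the lower barrier is the cyclopentyl member's in electronic energy and in the zero-point-corrected energy.

How often such an estimate holds was counted on some computed cases of the class; for further cases it may hold less often.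

Outside that comparison, on the same geometries, the more reliable ωB97M-V/def2-TZVP gives electronic barriers of 38.7 kcal/mol for the cyclopentyl member and 42.0 kcal/mol for the 4-chlorophenyl member.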